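`CS/[CH:8]=[CH:6]/[CH:7]=[CH2:2].COC(OC)[CH:1]=[O:4]`

When the group on C8 of a diene is changed from methylthio to acetyl, what happens to the barrier of its ring closure with a carbonyl partner, and at which of the two new bonds does the transition state register the change? The methylthio member is `CS/[CH:8]=[CH:6]/[CH:7]=[CH2:2].COC(OC)[CH:1]=[O:4]>>COC(OC)[C@@H:1]1[CH2:2][CH:7]=[CH:6][C@H:8](SC)[O:4]1`. The acetyl member is `CC(=O)/[CH:8]=[CH:6]/[CH:7]=[CH2:2].COC(OC)[CH:1]=[O:4]>>COC(OC)[C@@H:1]1[CH2:2][CH:7]=[CH:6][C@H:8](C(C)=O)[O:4]1`. Both start from the same molecule, `COC([CH:1]=[O:4])OC`, whose carbonyl group supplies C1 and O4. In each reaction two bonds form, C2-C1 and C8-O4, and a ring of six atoms closes. C1-O4, C6-C8 and C2-C7 drop to single bonds, and C7-C6 rises to a double bond. The two reactions differ in one group, the one on C8. That atom gains a bond in this step, and the change therefore stands directly on a reacting atom, at the end of the diene across from the methylene end C2.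

This leaves several questions open. How high is the barrier in each member? Which of the two new bonds shows a difference at the transition state? Do the charges at its two ends differ? And where does each step end?

Energies come in here: unless something else is named, an energy here is an electronic energy at ωB97M-V/def2-TZVP on geometries from B3LYP-D3(BJ)/def2-SVP in the gas phase and a barrier is counted from the separated molecules. The members are compared by their endo transition states, and the exo ones are left out. From the methylthio member to the acetyl member the barrier in electronic energy above the separated molecules at ωB97M-V/def2-TZVP//B3LYP-D3(BJ)/def2-SVP in the gas phase goes up by 4.6 kcal/mol, from 17.5 kcal/mol to 22.1 kcal/mol.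

For the transition states, the bond orders are of Wiberg's kind, in the IAO basis and the charges are IAO charges, at B3LYP-D3(BJ)/def2-SVP. The group stands on C8. The bond to ask about next is C8-O4, the one that ends on the changed atom. The share of its change in bond order that C8-O4 has made at the transition state of the methylthio member, 25%, is smaller than that at the transition state of the acetyl member, 31%. Within each member, the two new bonds can also be ranked against each other. At the transition state of the methylthio member, C8-O4 is less advanced than C2-C1, and at the transition state of the acetyl member, C8-O4 is less advanced than C2-C1.

What of C2-C1, at the methylene end of the diene? The two members are about the same in the share of its change in bond order that C2-C1 has made and the charge on C1, all at the transition state.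

Next come the charges at the two ends of C8-O4. The charge on C8 at the transition state of the acetyl member, -0.06 e, is more positive than that at the transition state of the methylthio member, -0.14 e. At the oxygen end, the charge on O4 at the transition state of the acetyl member, -0.46 e, is more positive than that at the transition state of the methylthio member, -0.49 e.

The products are `COC(OC)[C@@H]1CC=C[C@H](SC)O1` and `COC(OC)[C@@H]1CC=C[C@H](C(C)=O)O1`. The reaction energy in electronic energy between the separate, relaxed molecules of the two sides at ωB97M-V/def2-TZVP//B3LYP-D3(BJ)/def2-SVP in the gas phase for the methylthio member, -31.6 kcal/mol, is lower than that for the acetyl member, -28.0 kcal/mol.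

How far does the difference in barrier hang on the method? The barrier in electronic energy above the separated molecules at B3LYP-D3(BJ)/def2-SVP in the gas phase for the acetyl member, 16.8 kcal/mol, is higher than that for the methylthio member, 12.2 kcal/mol.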